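Two molecules start this case, `[CH:4]#[N+:7][NH-:1]` and `C[C:8]#[C:5]c1cccnc1`. In the first, a chain of three atoms runs from C4 through N7 to N1. Each end of that chain carries a single hydrogen and no other group; N7 bears the positive formal charge and N1 the negative one, and C4 is joined to N7 by a triple bond as drawn. In the second, a carbon-carbon triple bond joins C5 to C8. A methyl group sits on C8. A pyridine ring sits on C5, with one ring carbon between the point of attachment and the ring nitrogen.

Each end of the chain can meet either carbon of the triple bond, and two pairings are possible. Path 2 is `[CH:4]#[N+:7][NH-:1].C[C:8]#[C:5]c1cccnc1>>C[c:8]1[nH:1][n:7][cH:4][c:5]1-c1cccnc1`. Here C4-C5 and N1-C8 are the new bonds, and in the product `C[c:8]1[nH:1][n:7][cH:4][c:5]1-c1cccnc1` the methyl-bearing C8 is bonded to N1. Path 1 is `[CH:4]#[N+:7][NH-:1].C[C:8]#[C:5]c1cccnc1>>C[c:8]1[cH:4][n:7][nH:1][c:5]1-c1cccnc1`. Here C4-C8 and N1-C5 are the new bonds, and in the product `C[c:8]1[cH:4][n:7][nH:1][c:5]1-c1cccnc1` the pyridine-bearing C5 is bonded to N1. Either way two bonds form and a ring of five atoms closes. The two products differ only in where the methyl group and the pyridine ring stand on that ring.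

What would one expect from the structures? The forecaster reasoned that the highest occupied orbital of the chain would be concentrated on C4. It reasoned that the pyridine ring would polarize the triple bond and give the lowest unoccupied orbital its larger lobe on C8. The forecaster expected that the best orbital match would pair C4 with C8 and N1 with C5. It judged that path 2 would be a mismatch. The forecaster expected that path 1 would have the lower barrier.

Energies now enter, and the level is ωB97M-V/def2-TZVP//B3LYP-D3(BJ)/def2-SVP in the gas phase, the energies are given in electronic energy and a barrier is counted from the separated molecules, unless something else is named. The blind forecast that path 1 would have the lower barrier does not hold: the barrier in electronic energy above the separated molecules at ωB97M-V/def2-TZVP//B3LYP-D3(BJ)/def2-SVP in the gas phase on path 1, 10.9 kcal/mol, and that on path 2, 11.0 kcal/mol, are about the same.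

What the calculation supplies beyond these barriers are lengths, charges and reaction energies, and the discussion stays within them. At each saddle point the reacting atoms form a ring of five atoms. The optimised structure of path 1 shows lengths of 2.30 Å for C4-C8 and 2.47 Å for N1-C5 at the transition state of path 1. That of path 2 shows lengths of 2.32 Å for C4-C5 and 2.40 Å for N1-C8 at the transition state of path 2. How far each new bond has come needs a common measure, and bond orders are Wiberg bond orders in the IAO basis and charges are IAO charges, at B3LYP-D3(BJ)/def2-SVP. At the transition state of path 1, C4-C8 and N1-C5 are about equally far along. On the rival pairing, C4-C5 and N1-C8 are about equally far along at the transition state of path 2. As for the place of these saddle points along the two paths, the transition state is early in both paths.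

Returning to the barriers, the barrier in electronic energy above the separated molecules at ωB97M-V/def2-TZVP//B3LYP-D3(BJ)/def2-SVP in the gas phase of path 2 and that of path 1 lie 0.1 kcal/mol apart, which counts as about the same. Path 1 and path 2 lie too close to name a winner.

The charges come next, taken atom by atom across the two saddle points. On the two ends of the chain, the two paths are about the same in the charge on C4 and the charge on N1, all at the transition state. The two carbons of the former triple bond remain. For these carbons the calculation has C8 with a charge of -0.04 e at the transition state of path 1, beside C5 with a charge of -0.06 e. In the rival structure stand C8 with a charge of 0.00 e at the transition state of path 2, beside C5 with a charge of -0.10 e.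

Now the two products. The reaction energy in electronic energy between the separate, relaxed molecules of the two sides at ωB97M-V/def2-TZVP//B3LYP-D3(BJ)/def2-SVP in the gas phase on path 2, -109.1 kcal/mol, is lower than that on path 1, -107.5 kcal/mol.

Last comes the pair of barriers from the method used for the geometries. The barrier in electronic energy above the separated molecules at B3LYP-D3(BJ)/def2-SVP in the gas phase on path 1, 7.6 kcal/mol, and that on path 2, 8.3 kcal/mol, are about the same.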